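A: Start with `CS[C:11](=[S:2])[O:10][C@@H:4](C)[CH2:7]C#N`. C4 carries O10, a methyl group and the methylene carbon C7. C7 carries the cyano group and H7. O10 is bonded to C11, which also holds the double-bonded sulfur S2 and a second sulfur bearing a methyl group.

B: Which bonds must change?

A: S2 takes a hydrogen from a carbon next to C4, and C4-O10 breaks. C11-S2 drops to a single bond and O10-C11 rises to a double bond. The reacting atoms form a ring of six atoms at the transition state. Every path gives `CSC(=O)S` beside its alkene.

B: Where is the fork?

A: At the hydrogen. The methylene hydrogen E-alkene path is `CS[C:11](=[S:2])[O:10][C@@H:4](C)[CH2:7]C#N>>CS[C:11]([SH:2])=[O:10].C/[CH:4]=[CH:7]/C#N`. Here H7-S2 forms, H7-C7 breaks and C7-C4 rises to a double bond. The methyl hydrogen path is `CS[C:11](=[S:2])[O:10][C@@H:4](CC#N)[CH3:1]>>CS[C:11]([SH:2])=[O:10].N#CC[CH:4]=[CH2:1]`. Here H1-S2 forms, H1-C1 breaks and C1-C4 rises to a double bond, giving `C=CCC#N`. The reactant drawn for this path is the mirror image of the one drawn for the other paths, but either enantiomer can take any of the paths. The methylene hydrogen Z-alkene path is `CS[C:11](=[S:2])[O:10][C@@H:4](C)[CH2:7]C#N>>CS[C:11]([SH:2])=[O:10].C/[CH:4]=[CH:7]\C#N`. Its bonds are those of the E-alkene path, and its alkene is `C/C=C\C#N` where that path has `C/C=C/C#N`.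

B: What would one expect from the structures alone?

A: The forecaster reasoned that a hydrogen on C7 beside the cyano group would transfer more readily than one on an unactivated methyl carbon. It expected the cyano group to spread any negative character building on C7. It expected the developing C4-C7 double bond to gain from conjugation with the cyano group. The terminal alkene from C1 should gain nothing from conjugation. In the E path the methyl group and the cyano group should end up anti. In the Z path they should be forced toward the same side at some cost. The forecaster expected that the E path would have the smallest barrier, the Z path one slightly above it and the methyl path one clearly above both.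

B: On to the energies. Barriers are counted from the reactant at its lowest located minimum; unless something else is named they are given in electronic energy, in the gas phase, at ωB97M-V/def2-TZVP//B3LYP-D3(BJ)/def2-SVP. The blind forecast that the barriers would rise in the order the methylene hydrogen E-alkene path, the methylene hydrogen Z-alkene path and the methyl hydrogen path holds as far as the calculation tells them apart: in rising order of the barrier in electronic energy above the reactant at its lowest located minimum at ωB97M-V/def2-TZVP//B3LYP-D3(BJ)/def2-SVP in the gas phase: the methylene hydrogen E-alkene path, 42.1 kcal/mol, and the methylene hydrogen Z-alkene path, 42.6 kcal/mol, about the same; the methyl hydrogen path, 46.0 kcal/mol.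

A: Take the two paths through C7 on their own. The barrier in electronic energy above the reactant at its lowest located minimum at ωB97M-V/def2-TZVP//B3LYP-D3(BJ)/def2-SVP in the gas phase of the methylene hydrogen E-alkene path and that of the methylene hydrogen Z-alkene path lie 0.5 kcal/mol apart, which counts as about the same.

B: Can one of those two be named?

A: The methylene hydrogen E-alkene path and the methylene hydrogen Z-alkene path lie too close to name a winner.

B: And the path through C1?

A: The barrier in electronic energy above the reactant at its lowest located minimum at ωB97M-V/def2-TZVP//B3LYP-D3(BJ)/def2-SVP in the gas phase of the methyl hydrogen path lies 3.9 kcal/mol above that of the methylene hydrogen E-alkene path.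

B: Now the transition states. By bond order is meant the Wiberg bond order in the IAO basis, by charge the IAO charge, at B3LYP-D3(BJ)/def2-SVP. How far has the hydrogen moved on the E-alkene path?

A: H7-S2 has covered 45% of the way to its product bond order at the transition state of the methylene hydrogen E-alkene path, and H7-C7 has covered 46% of the way to its product bond order.

B: On the methyl hydrogen path?

A: H1-S2 has covered 34% of the way to its product bond order at the transition state of the methyl hydrogen path, and H1-C1 has covered 39% of the way to its product bond order.

B: And on the Z-alkene path?

A: H7-S2 has covered 41% of the way to its product bond order at the transition state of the methylene hydrogen Z-alkene path, and H7-C7 has covered 46% of the way to its product bond order.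

B: What about the carbon-oxygen bond on all three?

A: Set side by side, in rising order of the share of its change in bond order that C4-O10 has made at the transition state: the methylene hydrogen Z-alkene path, 61%, and the methylene hydrogen E-alkene path, 62%, about the same; the methyl hydrogen path, 68%.

B: How does that bond stand against the two bonds to H1 on the methyl hydrogen path?

A: At the transition state of the methyl hydrogen path, H1-S2 is less advanced than C4-O10, and C4-O10 is further along than H1-C1 at the transition state of the methyl hydrogen path.

B: Where do the three saddle points sit overall?

A: The transition state is central in all three paths.

B: What do the charges look like at C4?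

A: In rising order of the charge on C4 at the transition state: the methyl hydrogen path, 0.08 e; the methylene hydrogen E-alkene path, 0.11 e, and the methylene hydrogen Z-alkene path, 0.11 e, about the same.

B: And at the oxygen?

A: The calculation has O10 with a charge of -0.41 e at the transition state of the methylene hydrogen E-alkene path, O10 with a charge of -0.44 e at the transition state of the methyl hydrogen path and O10 with a charge of -0.42 e at the transition state of the methylene hydrogen Z-alkene path.

B: What do the separated products come to, measured against the reactant?

A: In rising order of the reaction energy in electronic energy between the separate, relaxed molecules of the two sides at ωB97M-V/def2-TZVP//B3LYP-D3(BJ)/def2-SVP in the gas phase: the methylene hydrogen Z-alkene path, 12.0 kcal/mol, and the methylene hydrogen E-alkene path, 12.4 kcal/mol, about the same; the methyl hydrogen path, 15.9 kcal/mol.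

B: And the barriers at the level used for the geometries?

A: There the calculation has a barrier of 36.0 kcal/mol in electronic energy above the reactant at its lowest located minimum at B3LYP-D3(BJ)/def2-SVP in the gas phase on the methylene hydrogen E-alkene path. Beside it stands a barrier of 39.7 kcal/mol in electronic energy above the reactant at its lowest located minimum at B3LYP-D3(BJ)/def2-SVP in the gas phase on the methyl hydrogen path, and then comes a barrier of 36.2 kcal/mol in electronic energy above the reactant at its lowest located minimum at B3LYP-D3(BJ)/def2-SVP in the gas phase on the methylene hydrogen Z-alkene path.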